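Seeing the structures, the forecaster thought of a thermal cycloreversion in which the ring would fall apart into an alkene and carbon dioxide. What can be read off the drawing before anything is assumed? The reactant `N#CC[C@H:9]1[CH2:5][C:2](=O)[O:1]1` has a four-membered ring. O1 is bonded to C2 and C9, and C5 links C2 to C9. C2 carries the carbonyl oxygen, C5 is a methylene, and C9 bears a cyanomethyl group. The products are `[CH2:5]=[CH:9]CC#N` and `O=[C:2]=[O:1]`. C5-C2 and C9-O1 break. C5-C9 rises to a double bond, and O1-C2 rises to a double bond.

What would somebody make of that with no calculation at hand? The forecaster reasoned that the cost of the step would lie in two sigma bonds breaking at once. The forecaster thought that the alkyl attachment on C9 would favour cleavage of C9-O1. It thought the remote cyano group would counter this slightly. With a plain methylene at C5, C5-C2 was expected to keep more of its length at the transition state. The forecaster expected C9-O1 to end up the longer of the two distances. Both bonds were expected to stand at a similar fraction of the way to separation. The forecaster concluded that the transition state would lie in the central region of the path. The forecaster judged that the alkyl group on C9 would put the barrier somewhat below that of the unsubstituted parent ring. The forecaster guessed a figure for the barrier and for each of the two distances.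

What has to be known first? The length of each breaking bond at the saddle point is the plainest thing to ask for. The calculation has C5-C2 at 1.53 Å at the reactant end of the path and C5-C2 at 1.82 Å at the transition state. The forecast of 1.95 Å for C5-C2 was 0.13 Å too long, which counts as a hit. The same question goes to the other bond that breaks. The optimised structure has C9-O1 at 1.46 Å at the reactant end of the path and C9-O1 at 2.10 Å at the transition state. The forecast of 2.05 Å for C9-O1 was 0.05 Å too short, which counts as a hit.

A distance alone leaves open how much bonding remains, and a sceptic wants that too. Bond orders are Wiberg bond orders in the IAO basis and charges are IAO charges, at B3LYP-D3(BJ)/def2-SVP. The two bonds that break come in with C5-C2 with a bond order of 0.52 at the transition state and C9-O1 with a bond order of 0.23. The other two ring bonds stand with C5-C9 with a bond order of 1.30 and O1-C2 with a bond order of 1.47.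

What do the ring atoms carry meanwhile? For the ring oxygen the calculation has -0.37 e on O1 at the reactant end of the path and -0.50 e on O1 at the transition state. The carbonyl carbon has 0.53 e on C2 at the reactant end of the path and 0.59 e on C2 at the transition state. The methylene carbon has -0.33 e on C5 at the reactant end of the path and -0.39 e on C5 at the transition state. The carbon with the side chain has 0.11 e on C9 at the reactant end of the path and 0.12 e on C9 at the transition state.

How far has each breaking bond come between its two ends? Of the pair, C5-C2 stands at 45% of its change in bond order, while C9-O1 stands at 75% of its change in bond order. Set side by side, C9-O1 is further along than C5-C2 at the transition state. The two bonds differ more in their progress than the forecaster expected. And where on the path does the saddle point stand? The two breaking bonds have made 60% of their change in bond order on average at the transition state. The blind forecast that the transition state would be central does not hold: the transition state is late.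

The height of the climb is the remaining question, and a height means nothing until its terms are fixed. How many stages does the path have? The path has a single stage. How are the energies counted? Here, barriers are counted from the minimum at the reactant end of the path; unless something else is named they are given in electronic energy, in the gas phase, at ωB97M-V/def2-TZVP//B3LYP-D3(BJ)/def2-SVP. What does the step give back between its ends? The balance is a reaction energy in electronic energy between the minima at the two ends of the path at ωB97M-V/def2-TZVP//B3LYP-D3(BJ)/def2-SVP in the gas phase that comes to -10.3 kcal/mol.

Does a surrounding continuum shift the climb? Going from the gas phase to the SMD (solvation model based on density) continuum model of acetonitrile at B3LYP-D3(BJ)/def2-SVP, in electronic energy, moves the barrier, counted from the reactant at its lowest located minimum, by 0.8 kcal/mol, which counts as about the same. Going from the gas phase to the SMD (solvation model based on density) continuum model of toluene at B3LYP-D3(BJ)/def2-SVP, in electronic energy, moves the barrier, counted from the reactant at its lowest located minimum, by 0.3 kcal/mol, which counts as about the same.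

What remains is the barrier itself, and a sceptic wants it from more than one functional. On the geometries optimised at B3LYP-D3(BJ)/def2-SVP, the saddle point's and those of the minima on both sides, the barrier in electronic energy above the minimum at the reactant end of the path in the gas phase comes to 40.7 kcal/mol at B3LYP-D3(BJ)/def2-SVP, 48.6 kcal/mol at M06-2X/6-31G(d), 45.7 kcal/mol at PBE0-D3(BJ)/def2-SVP, 44.9 kcal/mol at ωB97X-D/def2-TZVP and 45.1 kcal/mol at ωB97M-V/def2-TZVP. The blind forecast of 40.0 kcal/mol for the barrier in electronic energy above the minimum at the reactant end of the path at ωB97M-V/def2-TZVP//B3LYP-D3(BJ)/def2-SVP in the gas phase was 5.1 kcal/mol too low.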